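Exam question: how high is the barrier of the step `C=C[C:6]#[N+:8][O-:7].CS[CH:4]=[CH2:2]>>C=C[C:6]1=[N:8][O:7][C@@H:4](SC)[CH2:2]1`, and how far does that figure differ from one setting of the calculation to another?

The ring of atoms in which the bonds change has five members at the saddle point: C6, N8, O7, C4 and C2. Three of them come from one partner, `C=C[C:6]#[N+:8][O-:7]`, a nitrile oxide: C6 carries a vinyl group and is triply bonded to N8, which bears a formal positive charge, and N8 is singly bonded to O7, which bears a formal negative charge. The other two come from `[CH2:2]=[CH:4]SC`, a vinyl sulfide: C4 carries the methylthio group and is doubly bonded to C2, the methylene end. Reading the labels across the arrow, C6 is joined to C2 and O7 to C4, so the methylene end goes to the carbon of the nitrile oxide and the sulfur-bearing carbon goes to its oxygen. Two bonds form, C6-C2 and O7-C4, and no bond breaks as drawn. C6-N8 is a triple bond on the left and a double bond on the right, C2-C4 drops to a single bond, and N8-O7 is drawn single on both sides. The formal charges on N8 and O7 are gone in the product, `C=C[C:6]1=[N:8][O:7][C@@H:4](SC)[CH2:2]1`, an isoxazoline. Its five-membered ring runs C6, N8, O7, C4, C2 and back to C6, with the oxygen bonded to C4, the carbon that holds the methylthio group and its hydrogen. C4 is a stereocentre as drawn, and C2 is now a ring methylene between C4 and C6. The vinyl group stays on C6, and its two carbons take part in none of the bonds that change.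

Each number in a solvent rests on single points at the gas-phase geometries, in electronic energy at B3LYP-D3(BJ)/def2-SVP, and is set against the gas phase; the barrier is counted from the complex of the two partners; up to 0.5 kcal/mol counts as about the same. The step joins C6 to C2 and O7 to C4 in one saddle point. The calculation gives this step a barrier of 13.6 kcal/mol in the gas phase. In the conductor-like model acetonitrile lowers the barrier by 0.2 kcal/mol and toluene lowers it by 0.1 kcal/mol: both count as about the same as in the gas phase. In SMD acetonitrile lowers the barrier by 0.8 kcal/mol and toluene lowers it by 0.3 kcal/mol: the second counts as about the same as in the gas phase. For acetonitrile SMD leaves the barrier 0.6 kcal/mol below the conductor-like model's, the larger of the two gaps between the models. The charges are IAO charges. The labelled atoms are C6, the carbon of the nitrile oxide, its nitrogen N8 and its oxygen O7, and C2 and C4, the two alkene carbons of the vinyl sulfide; at them C6-C2 and O7-C4 form, C6-N8 goes from a triple to a double bond as drawn, C2-C4 drops to a single bond, and N8-O7 is drawn as a single bond on both sides. The labelled atoms bear 0.13 e less charge, whatever its sign, at the transition state than at the reactant end of the path. In every 100 steps computed alike whose labelled atoms bear over 0.10 e less charge, signs aside, at the transition state, acetonitrile in the conductor-like model lowers the barrier in 31, raises it in 32 and leaves it about the same in 37: this step belongs to the 37 with about the same barrier; in SMD acetonitrile lowers this step's barrier.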